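`CO[C:2]1([OH:9])O[CH2:8]1.[O:5]=[CH2:4]`

The bonds to be made and broken run among the named atoms C2, C4, C8, O5, O9 and H9 of the reaction `CO[C:2]1([OH:9])O[CH2:8]1.[O:5]=[CH2:4]>>CO[C:2](O[CH2:8][CH2:4][OH:5])=[O:9]`. A carbon-carbon bond forms, a hydrogen-oxygen bond forms, a carbon-carbon bond breaks, a hydrogen-oxygen bond breaks, a carbon-oxygen single bond becomes a double bond and a carbon-oxygen double bond becomes a single bond: this pattern the step shares with the other members of its class, steps that start from two molecules, all from a public data set, all recomputed alike. The class takes in which changing bonds share an atom and leaves out all else in a structure; in size the members go up to 10 non-hydrogen atoms. One reactant is a three-membered ring of C2, C8 and an unlabelled oxygen. Outside the ring, C2 bears a methoxy group and the hydroxyl oxygen O9, which carries H9. C8 is a methylene carbon, bonded to C2 and to the ring oxygen. The other reactant is formaldehyde, with C4 doubly bonded to O5 and two hydrogens on C4. Between the two molecules, C8-C4 forms, joining the methylene carbon of the ring to the carbonyl carbon. C8-C2 breaks, which opens the three-membered ring at its carbon-carbon edge. H9 passes from one oxygen to the other: O9-H9 breaks and O5-H9 forms. C2-O9 rises to a double bond, and C4-O5 drops to a single bond. At the saddle point the reacting atoms form a ring of six atoms. The product is an open-chain carbonate: C2 bears O9, the methoxy group and the oxygen that leads through C8 and C4 to a terminal hydroxyl group at O5. Barriers from the separated molecules, in electronic energy, in the gas phase, on geometries optimised at B3LYP-D3(BJ)/def2-SVP. The barrier of this step: 16.2 kcal/mol at B3LYP-D3(BJ)/def2-SVP; 23.3 kcal/mol at ωB97M-V/def2-TZVP; the move, +7.1 kcal/mol. Eight of ten of the 119 steps of its class computed alike show a move between +7.4 kcal/mol and +12.7 kcal/mol, with a median of +9.9 kcal/mol: this step lies under the lower end of that span. The barrier at ωB97M-V/def2-TZVP of a next step computed alike is estimated by its barrier at B3LYP-D3(BJ)/def2-SVP with the class's median added, give or take 2.8 kcal/mol: eight of ten or more of the counted steps lay inside. With nothing added this step's barriers at B3LYP-D3(BJ)/def2-SVP and at ωB97M-V/def2-TZVP lie 7.1 kcal/mol apart; the sum with the median, 26.1 kcal/mol, is 2.8 kcal/mol off, within the allowance; the allowance is the longer of the span's two sides from the median, so a step beyond the end nearer the median can still lie within the allowance. The 119 steps counted include this step.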